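Look at the starting ether `OC[C:1]([O:2][CH2:3][CH:7]=[CH2:5])=[CH2:4]` and read what sits around the reacting atoms. O2 is the hinge: on one side it is bonded to C1, on the other to the methylene C3. C1 carries a double bond to the terminal methylene C4 and also a hydroxymethyl group, which is not among the reacting atoms. C3 is joined to C7, and C7 has a double bond to the terminal methylene C5. Now look at the product `OC[C:1](=[O:2])[CH2:4][CH2:5][CH:7]=[CH2:3]`. What must happen? C4-C5 forms and O2-C3 breaks. C1-O2 rises to a double bond and C3-C7 rises to a double bond. C4-C1 drops to a single bond and C7-C5 drops to a single bond. The six reacting atoms make a ring of six atoms at the transition state, and the path followed here is the boat.

What would you say with the structures alone in hand? A forecaster tried just that. The forecaster reasoned that six electrons shift around the ring in one continuous motion over one saddle, so no intermediate should appear and the path should run in one stage. The forecaster judged the carbon-oxygen bond being given up to be weaker than the carbon-carbon bond being made. It reasoned that the oxygen, gaining a strong double bond to C1, would let go of C3 readily, so O2-C3 should change before C4-C5. The forecaster expected the reaction to release much energy, since a carbonyl group and a carbon-carbon single bond replace a carbon-carbon double bond and a carbon-oxygen single bond, so the transition state should come early. For the height, the forecaster thought that the eclipsed boat would cost extra over a chair, and it guessed a barrier raised accordingly.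

Now walk the path. Two conventions come beforehand: energies are given in electronic energy at B3LYP-D3(BJ)/def2-SVP in the gas phase, unless something else is named, and a barrier is counted from the minimum at the reactant end of the path. Also, by bond order is meant the Wiberg bond order in the IAO basis, by charge the IAO charge.

Where do the atoms stand at the reactant end of the stretch? Keep your eye on the gap between the two terminal carbons and on the bond from oxygen to the allyl methylene: 3% into the stretch of the path in which the bonds change, the electronic energy at B3LYP-D3(BJ)/def2-SVP in the gas phase stands at 15.0 kcal/mol above the minimum at the reactant end of the path; C4-C5 is 2.79 Å long (bond order 0.03), O2-C3 is 1.51 Å long (0.85).

How high is the top? The calculation gives a barrier in electronic energy above the minimum at the reactant end of the path at B3LYP-D3(BJ)/def2-SVP in the gas phase that comes to 27.3 kcal/mol. Beside it, on the same geometry, stands a barrier in electronic energy above the minimum at the reactant end of the path at ωB97M-V/def2-TZVP//B3LYP-D3(BJ)/def2-SVP in the gas phase that comes to 33.9 kcal/mol. On the height, then: the blind forecast of 33.0 kcal/mol for the barrier in electronic energy above the minimum at the reactant end of the path at B3LYP-D3(BJ)/def2-SVP in the gas phase lies 5.7 kcal/mol over the calculated value.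

Where on the path is that top? The transition state comes at 38% of the stretch of the path in which the bonds change. The blind forecast that the transition state would be early does not hold: judged by how far the bond changes have come, the transition state is central.

Do the two bonds go at one pace? For the ether bond, O2-C3 reaches half of its change at 34% of the stretch of the path in which the bonds change. For the new carbon-carbon bond, C4-C5 reaches half of its change at 56% of that stretch. Now the sequence. The blind forecast that O2-C3 would change before C4-C5 along the path holds: along the path O2-C3 changes before C4-C5.

And how many stages are there? The forecast that the path would run in one stage holds: the path runs in one stage.

Finally go to the product end and look at the same two distances again, now with the ketone in place: 99% into the stretch of the path in which the bonds change, the electronic energy at B3LYP-D3(BJ)/def2-SVP in the gas phase stands at 5.2 kcal/mol below the minimum at the reactant end of the path; C4-C5 is 1.65 Å long (bond order 0.92), O2-C3 is 2.51 Å long (0.02).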